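Start with what the drawing gives you. The nitrone `CC(=O)/[CH:8]=[N+:1](/C)[O-:5]` has an acetyl group and a hydrogen on its carbon C8, a methyl group on N1, and O5 bonded to N1. The alkene `C[C:6](C)=[CH:9]C(F)(F)F` has two methyl groups on C6, while C9 has a trifluoromethyl group and a hydrogen.

C8 and O5 are the two ends that must bond to the alkene, and there are two ways to line them up. One orientation forms C8-C6 and O5-C9: `CC(=O)/[CH:8]=[N+:1](/C)[O-:5].C[C:6](C)=[CH:9]C(F)(F)F>>CC(=O)[C@@H:8]1[N:1](C)[O:5][C@@H:9](C(F)(F)F)[C:6]1(C)C`. The other forms C8-C9 and O5-C6: `CC(=O)/[CH:8]=[N+:1](/C)[O-:5].C[C:6](C)=[CH:9]C(F)(F)F>>CC(=O)[C@@H:8]1[N:1](C)[O:5][C:6](C)(C)[C@@H:9]1C(F)(F)F`. In every path C8-N1 drops to a single bond, C6-C9 drops to a single bond, and a five-membered ring closes. Each orientation then comes in two forms with the same new bonds, endo or exo, named by where the trifluoromethyl group points relative to the middle atom of the dipole. That makes four paths from one pair of starting molecules.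

From the structures one would expect the two methyl groups on C6 to decide the orientation. The forecaster reasoned that the new carbon-carbon bond would be the touchier one and that the oxygen bond would put up with a heavily substituted partner. It reasoned that C8 on C6 would jam the acetyl-bearing carbon against both methyl groups. The forecaster thought that the trifluoromethyl group would pull electron density toward itself and that C9 would then be a poor partner for O5 but a good one for C8. The forecaster expected that the two paths with C9 at C8 would have the smaller barriers. Each exo path should sit below its endo partner. The orientation should count for more than the endo or exo choice.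

Unless something else is named, barriers are counted from the separated molecules and given in electronic energy, in the gas phase, at ωB97M-V/def2-TZVP//B3LYP-D3(BJ)/def2-SVP. On the order of the four barriers, the blind forecast that the barriers would rise in the order the exo trifluoromethyl-bearing carbon at carbon path, the endo trifluoromethyl-bearing carbon at carbon path, the exo trifluoromethyl-bearing carbon at oxygen path and the endo trifluoromethyl-bearing carbon at oxygen path does not hold: in rising order of the barrier in electronic energy above the separated molecules at ωB97M-V/def2-TZVP//B3LYP-D3(BJ)/def2-SVP in the gas phase: the endo trifluoromethyl-bearing carbon at carbon path, 11.3 kcal/mol; the exo trifluoromethyl-bearing carbon at carbon path, 16.1 kcal/mol; the endo trifluoromethyl-bearing carbon at oxygen path, 17.8 kcal/mol, and the exo trifluoromethyl-bearing carbon at oxygen path, 17.9 kcal/mol, about the same.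

What do the four transition states look like, then? Each has a ring of five reacting atoms. Where C9 goes to oxygen, the optimised structures show C8-C6 at 2.17 Å and O5-C9 at 2.01 Å at the transition state of the endo trifluoromethyl-bearing carbon at oxygen path, and C8-C6 at 2.19 Å and O5-C9 at 2.03 Å at the transition state of the exo trifluoromethyl-bearing carbon at oxygen path. Where C9 goes to carbon, they show C8-C9 at 2.24 Å and O5-C6 at 2.06 Å at the transition state of the exo trifluoromethyl-bearing carbon at carbon path, and C8-C9 at 2.18 Å and O5-C6 at 2.06 Å at the transition state of the endo trifluoromethyl-bearing carbon at carbon path.

The bond orders are of Wiberg's kind, in the IAO basis, at B3LYP-D3(BJ)/def2-SVP. Take the endo path with C9 at oxygen: C8-C6 has covered 44% of the way to its product bond order at the transition state of the endo trifluoromethyl-bearing carbon at oxygen path, and O5-C9 has covered 42% of the way to its product bond order. On that count, C8-C6 and O5-C9 are about equally far along at the transition state of the endo trifluoromethyl-bearing carbon at oxygen path, and the transition state of the endo trifluoromethyl-bearing carbon at oxygen path is central. The exo path with C9 at oxygen comes next: C8-C6 has covered 43% of the way to its product bond order at the transition state of the exo trifluoromethyl-bearing carbon at oxygen path, and O5-C9 has covered 41% of the way to its product bond order. Here at the transition state of the exo trifluoromethyl-bearing carbon at oxygen path, C8-C6 and O5-C9 are about equally far along, and the transition state of the exo trifluoromethyl-bearing carbon at oxygen path is central. Moving to C9 at carbon, on the exo path C8-C9 has covered 38% of the way to its product bond order at the transition state of the exo trifluoromethyl-bearing carbon at carbon path, and O5-C6 has covered 39% of the way to its product bond order. There at the transition state of the exo trifluoromethyl-bearing carbon at carbon path, O5-C6 and C8-C9 are about equally far along, and the transition state of the exo trifluoromethyl-bearing carbon at carbon path is early. The endo path with C9 at carbon completes the set: C8-C9 has covered 39% of the way to its product bond order at the transition state of the endo trifluoromethyl-bearing carbon at carbon path, and O5-C6 has covered 40% of the way to its product bond order. O5-C6 and C8-C9 are about equally far along at the transition state of the endo trifluoromethyl-bearing carbon at carbon path, and the transition state of the endo trifluoromethyl-bearing carbon at carbon path is early.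

Now put the paths side by side. Between the two that join C9 to C8, the endo trifluoromethyl-bearing carbon at carbon path is favoured over the exo trifluoromethyl-bearing carbon at carbon path, of the paths computed, and the barrier in electronic energy above the separated molecules at ωB97M-V/def2-TZVP//B3LYP-D3(BJ)/def2-SVP in the gas phase of the endo trifluoromethyl-bearing carbon at carbon path lies 4.8 kcal/mol below that of the exo trifluoromethyl-bearing carbon at carbon path. A second reading of this pair comes from the geometry calculation itself, with a barrier on the exo trifluoromethyl-bearing carbon at carbon path of 10.1 kcal/mol in electronic energy above the separated molecules at B3LYP-D3(BJ)/def2-SVP in the gas phase and a barrier on the endo trifluoromethyl-bearing carbon at carbon path of 6.4 kcal/mol in electronic energy above the separated molecules at B3LYP-D3(BJ)/def2-SVP in the gas phase. Against the endo path with C9 at oxygen, the barrier in electronic energy above the separated molecules at ωB97M-V/def2-TZVP//B3LYP-D3(BJ)/def2-SVP in the gas phase of the endo trifluoromethyl-bearing carbon at carbon path lies 6.5 kcal/mol below that of the endo trifluoromethyl-bearing carbon at oxygen path. Against the exo path with C9 at oxygen, the barrier in electronic energy above the separated molecules at ωB97M-V/def2-TZVP//B3LYP-D3(BJ)/def2-SVP in the gas phase of the endo trifluoromethyl-bearing carbon at carbon path lies 6.6 kcal/mol below that of the exo trifluoromethyl-bearing carbon at oxygen path. Across all four paths the calculation finds a range of 6.6 kcal/mol between the lowest and the highest value of the barrier in electronic energy above the separated molecules at ωB97M-V/def2-TZVP//B3LYP-D3(BJ)/def2-SVP in the gas phase in the series.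

Now the products, the four finished rings. In rising order of the reaction energy in electronic energy between the separate, relaxed molecules of the two sides at ωB97M-V/def2-TZVP//B3LYP-D3(BJ)/def2-SVP in the gas phase: the endo trifluoromethyl-bearing carbon at carbon path, -34.0 kcal/mol; the endo trifluoromethyl-bearing carbon at oxygen path, -30.3 kcal/mol, and the exo trifluoromethyl-bearing carbon at carbon path, -30.2 kcal/mol, about the same; the exo trifluoromethyl-bearing carbon at oxygen path, -29.1 kcal/mol.

Does the reaction energy go along with the barrier here?

Among the four paths, in every pair that differs in both, the lower barrier in electronic energy above the separated molecules at ωB97M-V/def2-TZVP//B3LYP-D3(BJ)/def2-SVP in the gas phase goes with the lower reaction energy between the separate, relaxed molecules of the two sides; in one further pair the barrier differs though the reaction energy does not.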